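`C[Si](C)(C)O/[C:3](=[CH:5]/[O:1][C:6](C)=O)[C:7](C)=[O:2]`

Notes to self, straight from the drawing. C3 is the hub here: it carries a trimethylsilyloxy group through its oxygen, and its two carbon neighbours are C5 and C7. C5 bears one hydrogen and O1. C7 bears a methyl group and O2. O1 is an ester oxygen, and on its far side stands C6, the carbonyl carbon of an acetyl group that has its own methyl and its own carbonyl oxygen.

The reactant is `C[Si](C)(C)O/[C:3](=[CH:5]/[O:1][C:6](C)=O)[C:7](C)=[O:2]`. As drawn, C3 and C5 share a double bond, and C7 and O2 make up a ketone carbonyl. That makes it an acetate ester of an enol, with the ester oxygen on C5 and the ketone hanging off C3, the carbon that also holds the silyloxy group.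

What happens: the acetyl group on O1 moves over to O2. O2-C6 forms as a new bond and O1-C6 breaks. Along the chain between the two oxygens, the drawn orders swap: C3-C5 drops to a single bond, C7-C3 rises to a double bond, C5-O1 rises to a double bond, and O2-C7 drops to a single bond.

The product is `C[Si](C)(C)O/[C:3]([CH:5]=[O:1])=[C:7](\C)[O:2][C:6](C)=O`. Now C5, still with its hydrogen, is a formyl carbon attached to C3, and O1 is the formyl oxygen. C7 keeps its methyl group and holds O2 as the ester oxygen, and the acetyl group carries its methyl along to that oxygen. The trimethylsilyloxy group stays on C3, with silicon on the same oxygen throughout. So the product is again an acetate ester of an enol, this time with the ester oxygen on C7 and a formyl group on C3.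

For this reaction's class there is a card, counted over 35 reactions that we computed ourselves; as drawn, each is a 1,5-shift of an acyl group between the two oxygens of an enol ester of a 1,3-dicarbonyl compound, and each has a path that joins its two ends; all of them start from an enol formate, acetate or other ester formed at the acetyl group of a 1,3-diketone, or an enol acetate formed at the formyl group of a 3-oxoaldehyde, and have 14 to 23 non-hydrogen atoms in all; this reaction, of which the same holds, is not among them. The level is ωB97M-V/def2-TZVP//B3LYP-D3(BJ)/def2-SVP in the gas phase, the energies are electronic, and a barrier counts from the minimum at the reactant end of the path. The card's barriers have a median of 14.5 kcal/mol, which is the card's estimate for this reaction; eight of ten lie between 12.4 kcal/mol and 16.6 kcal/mol. As an estimate for a member left out, the median of the others has a mean absolute error of 1.1 kcal/mol; for 77% of the members it lies within two kcal/mol. Calculated, this reaction's barrier is 17.9 kcal/mol. This barrier lies over the upper end of the span in which eight of ten of the card's barriers lie. The estimate missed by 3.4 kcal/mol, too low; that is larger than the card's mean error of 1.1 kcal/mol. At the saddle point, for O2-C6 eight of ten of the card's reactions have 1.67 Å to 1.78 Å; their median, the estimate, is 1.75 Å, and the calculation gives 1.74 Å, 0.01 Å from it; for O1-C6 eight of ten of the card's reactions have 1.68 Å to 1.80 Å; their median, the estimate, is 1.76 Å, and the calculation gives 1.74 Å, 0.02 Å from it. As judged by how far its bonds have changed, the saddle point is central.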